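The azide `C[Si](C)(C)[N:3]=[N+:6]=[N-:2]` carries a trimethylsilyl group on N3, while its other terminal nitrogen, N2, bears no substituent. The alkyne `[CH:1]#[C:8]CC(F)(F)F` has a hydrogen on C1 and a methylene group on C8, and that methylene group carries the trifluoromethyl group. With labels on the reacting atoms, the reaction as drawn is `C[Si](C)(C)[N:3]=[N+:6]=[N-:2].FC(F)(F)C[C:8]#[CH:1]>>C[Si](C)(C)[n:3]1[n:6][n:2][c:8](CC(F)(F)F)[cH:1]1`.

As drawn, from left to right, this step is a 1,3-dipolar cycloaddition of an azide to an alkyne.

Two new bonds, N3-C1 and N2-C8, form in this step, and the product `C[Si](C)(C)[n:3]1[cH:1][c:8](CC(F)(F)F)[n:2][n:6]1` holds a ring of five atoms, with the silyl group on N3 and the side chain on C8.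

From these structures alone, one would expect both partners to have to bend on the way to the ring. The forecaster reasoned that this distortion would cost an intrinsic barrier. It thought the silyl group would slightly raise the energy of the dipole. It reasoned that the trifluoromethyl group would mildly lower the frontier orbitals of the alkyne. Such tuning was thought to trim the barrier only slightly, leaving it somewhat below that of the unsubstituted parent. For the energy of the whole step, the forecaster reasoned that two pi bonds would be traded for two sigma bonds. It expected the aromatic ring to add to that gain, and it concluded that the step would run strongly downhill.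

The height of the saddle point comes next, and one saddle point can be quoted as several correct numbers. Energies are given in electronic energy at ωB97M-V/def2-TZVP//B3LYP-D3(BJ)/def2-SVP in the gas phase and a barrier is counted from the separated molecules, unless something else is named.

For the step as drawn, the calculation gives a 20.5 kcal/mol barrier above the separated molecules, in electronic energy at ωB97M-V/def2-TZVP//B3LYP-D3(BJ)/def2-SVP in the gas phase. The blind forecast of 22.0 kcal/mol for the barrier in electronic energy above the separated molecules at ωB97M-V/def2-TZVP//B3LYP-D3(BJ)/def2-SVP in the gas phase lies 1.5 kcal/mol over the calculated value and counts as a hit.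

The structures can stay as they are while the method used for the energy changes. The barrier in electronic energy above the separated molecules in the gas phase, always with the saddle point and the minima on both sides as optimised at B3LYP-D3(BJ)/def2-SVP, comes to 15.3 kcal/mol at B3LYP-D3(BJ)/def2-SVP, 18.7 kcal/mol at M06-2X/6-31G(d), 18.1 kcal/mol at PBE0-D3(BJ)/def2-TZVP, 22.9 kcal/mol at ωB97X-D/def2-TZVP and 20.5 kcal/mol at ωB97M-V/def2-TZVP.

Each of these values can also be read as a shift from the level of the geometry. Going from B3LYP-D3(BJ)/def2-SVP to M06-2X/6-31G(d)//B3LYP-D3(BJ)/def2-SVP, in electronic energy in the gas phase, raises the barrier, counted from the separated molecules, by 3.4 kcal/mol. In the same way, going from B3LYP-D3(BJ)/def2-SVP to PBE0-D3(BJ)/def2-TZVP//B3LYP-D3(BJ)/def2-SVP, in electronic energy in the gas phase, raises the barrier, counted from the separated molecules, by 2.8 kcal/mol. Finally, going from B3LYP-D3(BJ)/def2-SVP to ωB97X-D/def2-TZVP//B3LYP-D3(BJ)/def2-SVP, in electronic energy in the gas phase, raises the barrier, counted from the separated molecules, by 7.6 kcal/mol.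

What remains is where the step leads. The path has a reaction energy that comes to -64.7 kcal/mol between the minima at the two ends of the path, in electronic energy at ωB97M-V/def2-TZVP//B3LYP-D3(BJ)/def2-SVP in the gas phase. It also has a reaction energy that comes to -61.5 kcal/mol between the minima at the two ends of the path, in electronic energy at B3LYP-D3(BJ)/def2-SVP in the gas phase. The two sides have a reaction energy that comes to -69.9 kcal/mol between the separate, relaxed molecules of the two sides, in electronic energy at ωB97M-V/def2-TZVP//B3LYP-D3(BJ)/def2-SVP in the gas phase. The blind forecast of -62.0 kcal/mol for the reaction energy in electronic energy between the separate, relaxed molecules of the two sides at ωB97M-V/def2-TZVP//B3LYP-D3(BJ)/def2-SVP in the gas phase lies 7.9 kcal/mol over the calculated value.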